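How far apart do two kinds of calculation put the barrier of this step, and how much do I allow for on a next step of its kind?

Begin with the reaction as drawn, and with what sits on its reacting atoms: `[CH2:5]=[CH2:6].C[CH:8](N)[CH:1](N)O>>[CH3:6][CH3:5].C/[C:8](N)=[C:1](\N)O`. Its class: steps of two public data sets, computed anew, in which bonds between the same elements form, break and change their order in the same pattern.

One molecule is ethene: two methylene ends, C5 and C6, joined by a double bond, with no other group on either carbon. The other is a saturated chain of three carbons. C8 stands in the middle of that chain and bears a methyl group, an amino group and the hydrogen H8. C1 stands at its end and bears an amino group, a hydroxyl group and the hydrogen H1. C1 and C8 are joined by a single bond, which puts H1 and H8 on neighbouring carbons. Both of these carbons carry a nitrogen; the oxygen sits on C1 alone, and the methyl group on C8 alone.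

The step takes both of these hydrogens from the chain and hands them to ethene. H1 leaves C1: C1-H1 breaks and C6-H1 forms. H8 leaves C8: C8-H8 breaks and C5-H8 forms. No bond to nitrogen or oxygen breaks or forms, and every group named above stays on its carbon. At the saddle point the reacting atoms form a ring of six atoms: C1, H1, C6, C5, H8 and C8. C6-C5 drops to a single bond and C1-C8 rises to a double bond. The products are ethane, with one new hydrogen on each of C5 and C6, and a new alkene in which C1 bears the amino and hydroxyl groups and C8 the amino and methyl groups.

Geometries from B3LYP-D3(BJ)/def2-SVP; on them electronic energies in the gas phase, barriers from the separated molecules. From B3LYP/def2-SVP to B3LYP-D3(BJ)/def2-SVP this step's barrier goes from 43.3 kcal/mol to 38.3 kcal/mol: by -5.0 kcal/mol. Of its class 71 steps are computed alike: for them that move has a median of -5.7 kcal/mol, and eight of ten lie between -6.9 kcal/mol and -4.7 kcal/mol: this step lies inside that span. In eight of ten or more of these steps the class's median, added to the barrier at B3LYP/def2-SVP, gave the barrier at B3LYP-D3(BJ)/def2-SVP to within 1.2 kcal/mol: on a next step of the class computed alike allow for that much. For this step too the sum came within the allowance: 37.6 kcal/mol, 0.7 kcal/mol from its barrier at B3LYP-D3(BJ)/def2-SVP; with nothing added the two barriers lie 5.0 kcal/mol apart; this step is one of the 71 steps counted. This step's barrier is better taken from ωB97M-V/def2-TZVP, which on the same geometries gives 51.9 kcal/mol.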